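A: Which bonds change in this step, `C[C@:1]12C[C@H](C3CCC3)[C@H:7]([CH:5]=[N:9]1)[N:4]=[N:3]2>>C[C:1]1=[N:9][CH:5]=[CH:7][C@@H](C2CCC2)C1.[N:4]#[N:3]`, and how high is its barrier?

B: Start with the two carbons that carry the most telling substitution in the drawing. C1 bears a methyl group and has three further neighbours: a methylene group, N9 and N3. C7 bears one hydrogen and has three further neighbours: C5, N4 and the ring carbon that carries the cyclobutyl group. That ring carbon is bonded to the methylene group, so a two-carbon bridge runs from C1 to C7. C5 bears one hydrogen and is double-bonded to N9, and N9 is bonded to C1, so a carbon-nitrogen bridge links the same two carbons. N3 and N4, joined by a double bond, make up the third bridge. The reactant is therefore a bicycle with C1 and C7 as its bridgeheads and three bridges of two atoms each.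

Now look at the right-hand side. The product `C[C:1]1=[N:9][CH:5]=[CH:7][C@@H](C2CCC2)C1` has one six-membered ring, made of C1, N9, C5, C7, the carbon with the cyclobutyl group and the methylene group. The nitrogen bridge has left as `[N:4]#[N:3]`. In the reactant, C1, N9, C5, C7, N4 and N3 make up one six-membered ring of the bicycle, and each bond of that ring changes in this step. C1-N3 breaks and N4-C7 breaks. N3-N4 rises to a triple bond. C1-N9 rises to a double bond, C7-C5 rises to a double bond, and C5-N9 drops to a single bond. The methyl group, the methylene group and the cyclobutyl group keep all their bonds.

No structure was relaxed in a solvent: each number there rests on single points at the gas-phase geometries and is set against the gas phase; energies are electronic, at B3LYP-D3(BJ)/def2-SVP, the barrier counted from the minimum at the reactant end of the path; 0.5 kcal/mol or less counts as about the same. The calculation finds a barrier of 7.2 kcal/mol in the gas phase for this step. In the conductor-like model acetonitrile raises the barrier by 1.8 kcal/mol and toluene raises it by 1.0 kcal/mol. In SMD acetonitrile raises the barrier by 2.2 kcal/mol and toluene raises it by 1.0 kcal/mol. The conductor-like model and SMD lie within 0.5 kcal/mol of each other in the barrier, for each solvent. The charges are IAO charges. The labelled atoms are the bridgeheads C1 and C7, N3 and N4 of the nitrogen bridge, and C5 and N9 of the carbon-nitrogen bridge: C1-N3 and N4-C7 break, N3-N4 rises to a triple bond, C1-N9 and C7-C5 rise to double bonds, and C5-N9 drops to a single bond. At the transition state the labelled atoms bear about as much charge, signs aside, as at the reactant end of the path. Take 100 steps computed alike whose labelled atoms bear about as much charge, signs aside, at the transition state: acetonitrile in the conductor-like model lowers the barrier in 48 of them, leaves it about the same in 35 and raises it in 17; this step is among the 17 with the higher barrier; in SMD acetonitrile raises this step's barrier.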